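Given `CO[C:3]([O:7][C@@H:6](c1cccc([N+](=O)[O-])c1)[CH:9]=[CH2:2])=[CH2:8]>>CO[C:3](=[O:7])[CH2:8][CH2:2]/[CH:9]=[CH:6]/c1cccc([N+](=O)[O-])c1`, the forecaster thought of a single concerted shift around a cyclic array of six atoms: C8, C3, O7, C6, C9 and C2.

The step drawn here, read from left to right, is a Claisen-type [3,3]-sigmatropic rearrangement of an allyl vinyl or allyl aryl ether, sulfide or amine.

As drawn, C3 carries the methoxy group and O7 and is double-bonded to C8. C6 carries O7, an aryl ring with a nitro group, and C9, which is double-bonded to C2. C8-C2 forms and O7-C6 breaks; C3-O7 and C6-C9 rise to double bonds, and C8-C3 and C9-C2 drop to single bonds.

The forecaster reasoned that the methoxy group on C3 would act as a strong donor and raise the energy of the nucleophilic end at C8. It reasoned that the same group should stabilise the positive charge developing at C3 during carbonyl formation, and that this should speed bond formation. The barrier should therefore sit below that of a bare allyl vinyl ether. The aryl group on C6 was thought to stabilise the partial radical or cationic character building there during the lengthening of the carbon-oxygen bond. The forecaster judged that the nitro group would counteract this slightly, and that benzylic conjugation would still win. Both effects should push the transition state toward a dissociative geometry. The forecaster expected a stretched O7-C6 and a C8-C2 that would remain the longer of the two. The forecaster reasoned that a carbonyl replacing an enol ether and a conjugated alkene forming would make the step strongly exothermic. It concluded that the stretching of the carbon-oxygen bond would keep the transition state central.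

Now the optimised structure. At the saddle point the six reacting atoms form a ring in the chair shape, and the calculation finds a single imaginary frequency of 424i cm-1.

The carbon-oxygen bond is the natural place to begin. The path opens with O7-C6 measuring 1.44 Å at the reactant end of the path, and the saddle point has O7-C6 measuring 1.86 Å at the transition state. The forecast of 2.02 Å for O7-C6 turned out 0.16 Å too long.

Next comes the new carbon-carbon bond. The path closes with C8-C2 measuring 1.54 Å at the product end of the path, and the saddle point has C8-C2 measuring 2.63 Å at the transition state. The forecast of 2.30 Å for C8-C2 turned out 0.33 Å too short.

Bond orders give a second measure of position on the path. Bond orders are Wiberg bond orders in the IAO basis and charges are IAO charges, at B3LYP-D3(BJ)/def2-SVP. The saddle point has a C8-C2 bond order of 0.19 at the transition state and an O7-C6 bond order of 0.47. C8-C2 has made 19% of its change in bond order, and O7-C6 has made 48% of its change in bond order. On average the two forming and breaking bonds stand at 34% of their change in bond order. As to the look of the transition state, the blind forecast that the transition state would be central does not hold: this is an early transition state. O7-C6 is further along than C8-C2 at the transition state. Along the path the bonds change in one stage, and along the path C8-C2 lags behind O7-C6.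

The remaining bonds of the ring can be read at the same point. The calculation shows a C8-C3 bond order of 1.54 at the transition state and a C9-C2 bond order of 1.69. Alongside these stand a C3-O7 bond order of 1.29 and a C6-C9 bond order of 1.24.

The motion across the saddle point offers a further view of the two main bonds. O7-C6 makes up 76% of the stretching of the two forming and breaking bonds in the imaginary mode, and C8-C2 makes up 24% of the stretching of the two forming and breaking bonds in the imaginary mode.

Charges can be set beside their values in the reactant. For the ring oxygen, the path opens with -0.37 e on O7 at the reactant end of the path, and the saddle point has -0.44 e on O7 at the transition state. For the vinyl end, the path opens with -0.28 e on C2 at the reactant end of the path, and the saddle point has -0.22 e on C2 at the transition state.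

The energies remain. For them, unless something else is named, an energy here is an electronic energy with zero-point energy at ωB97M-V/def2-TZVP on geometries from B3LYP-D3(BJ)/def2-SVP in the gas phase and a barrier is counted from the reactant at its lowest located minimum. For the step as a whole the calculation gives a -37.4 kcal/mol reaction energy at ωB97M-V/def2-TZVP//B3LYP-D3(BJ)/def2-SVP in the gas phase, in electronic energy with zero-point energy, between the reactant and the product, each at its lowest located minimum. The climb to the saddle point comes out as a 21.4 kcal/mol barrier at ωB97M-V/def2-TZVP//B3LYP-D3(BJ)/def2-SVP in the gas phase, in electronic energy with zero-point energy, above the reactant at its lowest located minimum. The blind forecast of 23.0 kcal/mol for the barrier in electronic energy with zero-point energy above the reactant at its lowest located minimum at ωB97M-V/def2-TZVP//B3LYP-D3(BJ)/def2-SVP in the gas phase turned out 1.6 kcal/mol too high, which counts as a hit.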